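How high is the barrier of the step `Clc1cccc([N:8]=[N+:6]=[N-:5])c1.CN(C)[CH:2]=[CH2:3]>>CN(C)[C@@H:2]1[N:5]=[N:6][N:8](c2cccc(Cl)c2)[CH2:3]1`, and how much does that number depend on the level of theory?

Let us begin with the bonds and leave the numbers for a moment. Two bonds form: N8-C3 and N5-C2. Read the labels slowly. N8 is the azide nitrogen that carries the chlorophenyl ring, and it joins C3, the methylene end of the alkene. N5 is the terminal azide nitrogen, and it joins C2, the carbon that carries the dimethylamino group. As drawn, no bond breaks. C3-C2 drops to a single bond, and N8-N6 drops to a single bond. As drawn, from left to right, this step is a 1,3-dipolar cycloaddition of an azide to an alkene. At the saddle point the reacting atoms N8, N6, N5, C2 and C3 form a ring of five atoms.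

That saddle point and the minima on both sides were optimised at B3LYP-D3(BJ)/def2-SVP. Every other level here is a single point on those geometries. Your question now splits into three smaller ones. What does going from the geometry's own level to each other level do to the barrier? What barrier does each level give? And what reaction energy does each level give? Before any energy, one convention needs stating. The setting, unless another is named: electronic energy, B3LYP-D3(BJ)/def2-SVP, the gas phase, with a barrier measured from the separated molecules.

Take the shifts before the barriers themselves. Two of the other levels keep the basis set of the geometry. For the first of these, with B3LYP-D3(BJ)/def2-SVP as the reference, PBE0-D3(BJ)/def2-SVP//B3LYP-D3(BJ)/def2-SVP moves the barrier, counted from the separated molecules, by no more than 0.3 kcal/mol, in electronic energy in the gas phase: the two values count as about the same. For the second, with B3LYP-D3(BJ)/def2-SVP as the reference, ωB97X-D/def2-SVP//B3LYP-D3(BJ)/def2-SVP gives a barrier, counted from the separated molecules, that is 4.6 kcal/mol higher, in electronic energy in the gas phase. The remaining two levels carry another basis set. Of these, with B3LYP-D3(BJ)/def2-SVP as the reference, ωB97X-D/def2-TZVP//B3LYP-D3(BJ)/def2-SVP gives a barrier, counted from the separated molecules, that is 8.3 kcal/mol higher, in electronic energy in the gas phase. For the last level, with B3LYP-D3(BJ)/def2-SVP as the reference, ωB97M-V/def2-TZVP//B3LYP-D3(BJ)/def2-SVP gives a barrier, counted from the separated molecules, that is 6.8 kcal/mol higher, in electronic energy in the gas phase.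

Now the barriers, level by level, in that order. The reference for all those shifts is a barrier that comes to 15.7 kcal/mol in electronic energy above the separated molecules at B3LYP-D3(BJ)/def2-SVP in the gas phase. Next comes a barrier that comes to 16.0 kcal/mol in electronic energy above the separated molecules at PBE0-D3(BJ)/def2-SVP//B3LYP-D3(BJ)/def2-SVP in the gas phase. The step then carries a barrier that comes to 20.3 kcal/mol in electronic energy above the separated molecules at ωB97X-D/def2-SVP//B3LYP-D3(BJ)/def2-SVP in the gas phase. After that stands a barrier that comes to 24.0 kcal/mol in electronic energy above the separated molecules at ωB97X-D/def2-TZVP//B3LYP-D3(BJ)/def2-SVP in the gas phase. The last of the five levels has a barrier that comes to 22.5 kcal/mol in electronic energy above the separated molecules at ωB97M-V/def2-TZVP//B3LYP-D3(BJ)/def2-SVP in the gas phase.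

That leaves the other end of the path, the product with its new ring, and your third question. What separates the two sides in energy? The geometry's own level gives a -24.8 kcal/mol reaction energy in electronic energy between the separate, relaxed molecules of the two sides at B3LYP-D3(BJ)/def2-SVP in the gas phase. Next stands a -32.4 kcal/mol reaction energy in electronic energy between the separate, relaxed molecules of the two sides at PBE0-D3(BJ)/def2-SVP//B3LYP-D3(BJ)/def2-SVP in the gas phase. Then comes a -32.0 kcal/mol reaction energy in electronic energy between the separate, relaxed molecules of the two sides at ωB97X-D/def2-SVP//B3LYP-D3(BJ)/def2-SVP in the gas phase. The calculation has a -25.9 kcal/mol reaction energy in electronic energy between the separate, relaxed molecules of the two sides at ωB97X-D/def2-TZVP//B3LYP-D3(BJ)/def2-SVP in the gas phase after that. The last level closes with a -28.7 kcal/mol reaction energy in electronic energy between the separate, relaxed molecules of the two sides at ωB97M-V/def2-TZVP//B3LYP-D3(BJ)/def2-SVP in the gas phase.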